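`C[NH:8][N+:6](=O)[C:5]#[C-:1]`

The ring in which the bonds of this rearrangement change has four members: N8, N6, C5 and C1. In the reactant `C[NH:8][N+:6](=O)[C:5]#[C-:1]` three of its sides are bonds as drawn. N8, the nitrogen that bears the methyl group and a hydrogen, is attached to N6; N6, which carries a formal positive charge and an oxygen, is attached to C5; and C5 is triply bonded to the terminal C1, which carries the formal negative charge. The fourth side, between N8 and C1, is open. In the product `C[NH:8][C:1]#[C:5][N:6]=O` the methylamino group stands on C1, and N6 keeps its oxygen and its link to C5. Two events are therefore required by the drawn structures: N8-C1 forms, and N8-N6 breaks. The formal charges of the reactant are gone in the product as drawn.

What the structures leave open can be put as three questions. How high is the barrier for moving the amino group across the two carbons? Where on the path does the transition state lie? And how do the making of one bond and the loss of the other relate to each other along the way?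

Two conventions are needed for what comes next. On the energies, barriers are counted from the minimum at the reactant end of the path; unless something else is named they are given in electronic energy, in the gas phase, at B3LYP-D3(BJ)/def2-SVP. On the bonds, the bond orders are of Wiberg's kind, in the IAO basis.

The path is taken from the reactant end. The thing to look at on the ascent is the open side of the ring, set against the nitrogen-nitrogen link that still holds the migrating group: 26% into the stretch of the path in which the bonds change, the electronic energy at B3LYP-D3(BJ)/def2-SVP in the gas phase stands at 40.9 kcal/mol above the minimum at the reactant end of the path; N8-C1 is 2.16 Å long (bond order 0.23), N8-N6 is 1.47 Å long (0.91).

The next matter is the position of the saddle point. In the calculation, the transition state comes at 51% of the stretch of the path in which the bonds change, and judged by how far the bond changes have come, the transition state is early. For the two bonds at that geometry, at the transition state, N8-C1 and N8-N6 are about equally far along. As to the course of the change, along the path the bonds change in one stage.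

The height of the saddle point can now be stated. The computed path has a 48.1 kcal/mol barrier in electronic energy above the minimum at the reactant end of the path at B3LYP-D3(BJ)/def2-SVP in the gas phase. A single-point evaluation on the same geometries yields a 43.6 kcal/mol barrier in electronic energy above the minimum at the reactant end of the path at ωB97M-V/def2-TZVP//B3LYP-D3(BJ)/def2-SVP in the gas phase.

The midpoints of the two bond changes can be located individually. For the new bond, N8-C1 reaches half of its change at 62% of the stretch of the path in which the bonds change. For the old one, N8-N6 reaches half of its change at 64% of that stretch.

What remains is the product side of the saddle point. There the same two sides of the ring are to be inspected again, the contact of N8 with carbon and its contact with N6: 76% into the stretch of the path in which the bonds change, the electronic energy at B3LYP-D3(BJ)/def2-SVP in the gas phase stands at 38.1 kcal/mol above the minimum at the reactant end of the path; N8-C1 is 1.50 Å long (bond order 1.04), N8-N6 is 1.82 Å long (0.38).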